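In `COC(=O)[c:6]1c(=O)o[cH:8][cH:3][cH:9]1.C[C:4](Br)=[CH2:2]>>COC(=O)[C@:6]12C(=O)O[C@H:8]([CH:3]=[CH:9]1)[CH2:2][C@:4]2(C)Br`, two bonds have to be made, C6-C4 and C8-C2. None has to be broken outright: C4-C2 drops to a single bond, C6-C9 and C3-C8 drop to single bonds, and C9-C3 rises to a double bond. Going round the pyrone ring from C6, one meets the ring carbonyl carbon, the ring oxygen, C8, C3 and C9. C6 also carries the ester group, and C8 carries a hydrogen. On the alkene, C4 bears the bromine and the methyl group, while C2 is the methylene end. As drawn, from left to right, this step is a Diels-Alder reaction of a 2-pyrone with an alkene. As drawn, C4 ends up bonded to C6 and C2 to C8, so the carbon with the bromine joins the carbon with the ester group. C6 then has four carbon neighbours. C6 and C8 become the two bridgeheads of a bicycle, linked by three bridges: C9 and C3, C4 and C2, and the ring carbonyl carbon with the ring oxygen.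

In what follows, energies are given in electronic energy at B3LYP-D3(BJ)/def2-SVP in the gas phase, unless something else is named, and a barrier is counted from the complex of the two partners. Throughout, by bond order is meant the Wiberg bond order in the IAO basis. The path has a single stage.

Where on the path does the transition state lie? The transition state lies at 37% of the stretch of the path in which the bonds change. The atoms to look at there are C6 and C4, then C8 and C2: 37% into the stretch of the path in which the bonds change, the electronic energy at B3LYP-D3(BJ)/def2-SVP in the gas phase stands at 24.3 kcal/mol above the complex of the two partners; C6-C4 is 2.63 Å long (bond order 0.22), C8-C2 is 1.94 Å long (0.52). The calculation puts the transition state at a 24.3 kcal/mol barrier in electronic energy above the complex of the two partners at B3LYP-D3(BJ)/def2-SVP in the gas phase. Beside it stands a 27.6 kcal/mol barrier in electronic energy above the complex of the two partners at ωB97M-V/def2-TZVP//B3LYP-D3(BJ)/def2-SVP in the gas phase.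

How far have the bond changes come at the transition state? Judged by how far the bond changes have come at the transition state, 38% on average (under 40% early, over 60% late), the transition state is early; the per cent of the stretch says where it lies on the way, which is another measure. Which of the two new bonds is further along there? C8-C2 is further along than C6-C4 at the transition state. Do C6-C4 and C8-C2 change together or one after the other? Along the path C8-C2 changes before C6-C4. Where along the stretch does each of them reach the midpoint of its change? C8-C2 reaches half of its change at 35% of the stretch of the path in which the bonds change, and C6-C4 reaches half of its change at 61% of that stretch.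

The same four atoms, C6, C4, C8 and C2, are the ones to look at again further down the path: 97% into the stretch of the path in which the bonds change, the electronic energy at B3LYP-D3(BJ)/def2-SVP in the gas phase stands at 4.6 kcal/mol below the complex of the two partners; C6-C4 is 1.77 Å long (bond order 0.84), C8-C2 is 1.54 Å long (0.97). At 97% of that stretch the path is not yet at its end: the energy there lies 9.3 kcal/mol above the minimum at the product end of the path. The calculation gives a reaction energy in electronic energy between the minima at the two ends of the path at B3LYP-D3(BJ)/def2-SVP in the gas phase that comes to -13.9 kcal/mol. This step's reaction energy is better taken from ωB97M-V/def2-TZVP, which on the same geometries gives -21.8 kcal/mol.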